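On seeing the two structures, the forecaster thought of a dipole adding across a carbon-carbon double bond to close a ring. To name the players: partner A is `[N-:4]=[N+:7]=[O:8]`, which bears N4, N7 and O8, and partner B is `[CH2:2]=[CH:5]C(=O)OCc1ccccc1`, which bears C2 and C5. As drawn, the three atoms of partner A sit in a row, and the alkene of partner B carries a benzyl ester group on C5, while C2 is a plain methylene end. In the product `O=C(OCc1ccccc1)[C@H:5]1[CH2:2][N:4]=[N:7][O:8]1` a five-membered ring holds all five labelled atoms. Two bonds form, N4-C2 and O8-C5, and the C5-C2 and N7-O8 double bonds drop to single bonds.

The forecaster reasoned that the three-atom partner would be a sluggish one. It thought that the terminal nitrogen should carry the nucleophilic character, and that the oxygen end would be only weakly reactive, but this polarity is probably mistaken, as in nitrous oxide the oxygen is usually taken to be the nucleophilic end. The forecaster argued that the ester group should pull electron density out of the alkene, so that the unsubstituted carbon would be the electron-poor site. In the forecaster's view the nitrogen would then find a good electronic match at that carbon. The forecaster assumed that the weak dipole would also have to give up the stabilisation of its linear form, so it expected an expensive step counted from the complex. For the geometry, the forecaster expected the nitrogen-carbon contact to be the tighter of the two. The oxygen-carbon contact was expected to be the more stretched, with the oxygen thought to be only starting to bond to the ester-bearing carbon. The forecaster judged that bond making overall would be about midway, so it expected a central transition state.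

Now to what the calculation holds, geometry before energy. At the saddle point the reacting atoms form a ring of five atoms, with partner B in its s-cis shape, and the vibrational analysis shows a single imaginary frequency of 490i cm-1. On the nitrogen side, the optimised structure has N4-C2 at 1.92 Å at the transition state. The forecast of 2.05 Å for N4-C2 is 0.13 Å longer than the calculated value and counts as a hit. For a sense of the distance still to be covered, the finished ring has N4-C2 at 1.47 Å at the product end of the path. On the oxygen side, the saddle point has O8-C5 at 2.11 Å at the transition state. For that contact, the forecast of 2.38 Å for O8-C5 is 0.27 Å longer than the calculated value. The finished ring has O8-C5 at 1.44 Å at the product end of the path.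

Lengths are one measure of a bond and bond orders are another. A word on terms: by bond order is meant the Wiberg bond order in the IAO basis, by charge the IAO charge, at B3LYP-D3(BJ)/def2-SVP. Counted that way, N4-C2 has made 50% of its change in bond order at the transition state, and O8-C5 has made 34% of its change in bond order. Over the pair, the two forming bonds have made 42% of their change in bond order on average. On where the saddle point sits along the path, the blind forecast that the transition state would be central holds: this is a central transition state.

What does the approach cost each molecule? The convention comes in here: what follows is electronic energy at ωB97M-V/def2-TZVP on geometries from B3LYP-D3(BJ)/def2-SVP in the gas phase wherever nothing else is named, with each barrier counted from the complex of the two partners. Splitting the climb into its parts, the 34.3 kcal/mol of electronic energy to distort partner A, the 8.3 kcal/mol of electronic energy to distort partner B and the electronic interaction energy of -19.5 kcal/mol between them add up to the barrier of 23.1 kcal/mol in electronic energy above the separated molecules at B3LYP-D3(BJ)/def2-SVP in the gas phase. The ring closure itself comes with a reaction energy of -5.2 kcal/mol in electronic energy between the minima at the two ends of the path at ωB97M-V/def2-TZVP//B3LYP-D3(BJ)/def2-SVP in the gas phase. Counted from the complex, the calculation gives a barrier in electronic energy above the complex of the two partners at ωB97M-V/def2-TZVP//B3LYP-D3(BJ)/def2-SVP in the gas phase that comes to 31.8 kcal/mol. The blind forecast of 26.0 kcal/mol for the barrier in electronic energy above the complex of the two partners at ωB97M-V/def2-TZVP//B3LYP-D3(BJ)/def2-SVP in the gas phase lies 5.8 kcal/mol under the calculated value.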